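The problem as it is set concerns the fragmentation `C[C:5](O)([OH:1])[C:7]1=[CH:8][CH:9]1C>>C[C:5](O)=[O:1].C[CH2:9][C:7]#[CH:8]`, in which the reactant `CC1C=C1C(C)(O)O` gives the two products `CC(=O)O` and `C#CCC`. How high is the barrier, and where between the two sides does the transition state stand? For the convention of the answer, the level is B3LYP-D3/TZVP in the gas phase and the energies are given in electronic energy, unless something else is named; a barrier is counted from the reactant as the data set optimised it on its own. The energies are the RGD1 data set's own, at B3LYP-D3/TZVP; the set assigned the saddle point to this reaction with a trained classifier and reports no path followed from it at a DFT level; bond orders and charges are ours, at B3LYP-D3(BJ)/def2-SVP on the data set's geometries.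

The solution begins with the drawn structures. The reactant holds a three-membered ring of C7, C8 and C9. C7 carries the carbon C5, and C5 bears a methyl group and two hydroxyl groups, one of which is O1 with H1. In the products the former H1 stands on C9, and C7 and C8 are joined by a triple bond in an open chain. Four bonds are therefore made or lost between the two pictures: C9-H1 forms, H1-O1 breaks, C7-C5 breaks and C9-C8 breaks. C5-O1 rises to a double bond. The reacting atoms H1, O1, C5, C7, C8 and C9 form a ring of six atoms at the transition state.

The questions to settle are the height of the barrier and the state of each bond at the saddle point. The forecaster reasoned that the second hydroxyl group and the methyl group on C5 should help the developing carbonyl and the cleaving of C7-C5. It also expected the opening of the small ring to release energy at the transition state already, so that the barrier should come out below that of an open-chain analogue. The forecaster pictured C7-C5 as already stretched at the saddle point, and it expected the hydrogen to sit roughly between oxygen and carbon.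

For the height, the calculation gives a 51.8 kcal/mol barrier in electronic energy at B3LYP-D3/TZVP in the gas phase (above the reactant as the data set optimised it on its own). On this point the blind forecast of 31.0 kcal/mol for the barrier in electronic energy at B3LYP-D3/TZVP in the gas phase (above the reactant as the data set optimised it on its own) came out 20.8 kcal/mol too low. Across the whole step the calculation gives a reaction energy of -20.3 kcal/mol in electronic energy at B3LYP-D3/TZVP in the gas phase (between the molecules of the two sides, each as the data set optimised it on its own). For the back reaction it gives a reverse barrier of 72.1 kcal/mol in electronic energy at B3LYP-D3/TZVP in the gas phase (above the separate products, each as the data set optimised it on its own).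

The geometry comes next. The calculated saddle point has 1.33 Å for C9-H1 and 1.28 Å for H1-O1 and 1.63 Å for C7-C5 and 2.23 Å for C9-C8 at the transition state. For the hydrogen, the forecast of 1.22 Å for H1-O1 came out 0.06 Å too short, which counts as a hit. For the bond from the ring to the diol carbon, the forecast of 2.10 Å for C7-C5 came out 0.47 Å too long. Among the carbon-carbon distances, C7-C5 at the transition state, 1.63 Å, is shorter than C9-C8, 2.23 Å.

How far each bond has come is a matter of bond orders, and by bond order is meant the Wiberg bond order in the IAO basis, by charge the IAO charge, at B3LYP-D3(BJ)/def2-SVP on the data set's geometries. For the hydrogen transfer, C9-H1 has made 51% of its change in bond order at the transition state, and H1-O1 has made 53% of its change in bond order; H1-O1 and C9-H1 are about equally far along at the transition state. For the carbon skeleton, C9-C8 has made 60% of its change in bond order at the transition state, and C7-C5 has made 22% of its change in bond order. On this pair, C9-C8 is further along than C7-C5 at the transition state. Against the hydrogen transfer, at the transition state, C9-H1 is further along than C7-C5. For the remaining bonds of the six-membered ring the calculation gives a C5-O1 bond order of 1.19 at the transition state and a C7-C8 bond order of 2.23. The charges that the calculation gives are 0.42 e on C5, -0.54 e on O1 and -0.20 e on C9.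

What remains is the position of the transition state. Over the whole set, the four forming and breaking bonds have made 46% of their change in bond order on average.

The answer: a barrier of 51.8 kcal/mol in electronic energy at B3LYP-D3/TZVP in the gas phase (above the reactant as the data set optimised it on its own); a central transition state.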